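Can you take me through this step, `[H]/[N:3]=[CH:5]/C(C)[C:1](O)([C:9]#C)[OH:2]>>C#[C:9][CH:5](C(C)[C:1](O)=[O:2])[NH2:3]`, and tell me what I should know about its barrier?

Two bonds have to be made, C5-C9 and N3-H2, and two have to be broken, C1-C9 and O2-H2. The steps of one class all share one pattern of changing bonds between the same elements; in this step a carbon-carbon bond forms, a hydrogen-nitrogen bond forms, a carbon-carbon bond breaks, a hydrogen-oxygen bond breaks, a carbon-oxygen single bond becomes a double bond and a carbon-nitrogen double bond becomes a single bond; the members are steps that start from one molecule, taken from a public data set and computed anew. Of a structure only the changing bonds, and which of them have an atom in common, decide on membership; 10 non-hydrogen atoms is the largest member's size.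

Now look at the reactant, which has no ring. C1 bears two hydroxyl groups, one of which is O2 with H2 on it, and an ethynyl group joined through C9. The fourth neighbour of C1 is a carbon with a methyl group and one hydrogen, and that carbon is bonded to C5. C5 is an imine carbon: it has one hydrogen and a double bond to N3, and N3 carries one hydrogen. The reacting atoms are C1, O2, H2, N3, C5 and C9, and at the saddle point they form a ring of six atoms. C1-O2 rises to a double bond and C5-N3 drops to a single bond. In the product, C5 bears the ethynyl group, an amino group with the former H2 on N3, and its one hydrogen. C1 is the carbon of a carboxylic acid group, with a double bond to O2 and the second hydroxyl group on it.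

One level throughout, B3LYP-D3(BJ)/def2-SVP, gas phase, geometries and harmonic frequencies included; in this class one molecule passes through the saddle point; each barrier is taken from the minimum at the reactant end of the path. Zero-point energy is what a molecule's vibrations keep at absolute zero; a barrier takes in its change from starting point to saddle point. The electronic barrier of this step, 41.5 kcal/mol, becomes 39.7 kcal/mol with zero-point energy: the correction amounts to -1.8 kcal/mol. Among 30 steps of this class the correction runs from -4.1 kcal/mol to -2.1 kcal/mol in four cases of five, with -3.0 kcal/mol as its median; the step told here lies over that range. On a further step of the class take 3.0 kcal/mol off the electronic barrier and keep a margin of 1.1 kcal/mol: that held in at least four of five counted steps. Tried on this step: 41.5 kcal/mol with 3.0 kcal/mol taken off comes to 38.5 kcal/mol; the calculation gives 39.7 kcal/mol: 1.2 kcal/mol off, outside the margin.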